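Let us take our time and put the step on the board: `n1(CCN(C)C)c(=O)ccc2c(C)c[c:2](nc12)[Cl:6].c1ccc[n-:4]1>>[n:4]1(cccc1)-[c:2]1nc2c(c(c1)C)ccc(=O)n2CCN(C)C.[Cl-:6]`. The forecaster thought first of the ring nitrogen beside C2 and reasoned that it could take up negative charge as the ring is attacked. As drawn, the step is an attack by an anionic nucleophile on an aromatic carbon that carries a halogen. We can read the essentials straight off the drawing. The substrate carries chlorine on C2, and the pyrrolide bears its negative charge on N4. C2-N4 forms and C2-Cl6 breaks.

Now we follow the forecaster's thinking a little further. The forecaster judged that the carbonyl of the fused lactam ring would add some further withdrawal of electrons. It reasoned that the lactam nitrogen and the methyl group would donate electrons into the system. The forecaster concluded that C2 would be only moderately activated.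

Then it looked at the incoming anion. The forecaster expected the pyrrolide to be a rather poor nucleophile because its charge is spread around its ring. It also expected weak contacts to the ring and side-chain hydrogens to be partly given up at the saddle point. The forecaster reasoned that both factors would raise the barrier. It also reasoned that the bare anion would stay reactive and that chloride would be a good leaving group. The forecaster weighed these factors against each other and judged what barrier they should give.

For the geometry, the forecaster expected C2-Cl6 to be stretched at the saddle point. It reasoned that C2-N4 should be fairly advanced because a weak nucleophile needs close approach before chloride departs.

Now we turn from the forecast to the calculation. Behind energies and coordinates stands OrbMol v2, a neural network potential. For the numbers that come, gas-phase free energy (low modes after Grimme, 1 atm and 298 K) is meant, measured from the partners' complex. We read off a 7.9 kcal/mol barrier; the blind guess of 16.0 kcal/mol for the barrier turned out 8.1 kcal/mol too high. For the step as drawn we also note a -32.2 kcal/mol reaction energy from one end of the path to the other, where the products stay together as one complex. The barrier starts from one conformer and arrangement of the partners, and a lower one may exist.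

Next come the two bonds on our board. Wiberg bond orders and charges were computed with GFN2-xTB. We begin with the new bond between C2 and N4. The saddle point has C2-N4 measuring 2.13 Å at the saddle, and the forecast of 1.85 Å for C2-N4 turned out 0.28 Å too short. The same structure carries a bond order of 0.31 for C2-N4. The product has a C2-N4 length of 1.41 Å at the product end of the path.

That leaves C2-Cl6, the bond that breaks. The reactant has C2-Cl6 at 1.75 Å at the start of the path. The saddle point carries a bond order of 0.93 for C2-Cl6 in the transition state. Beside that bond order we write C2-Cl6 at 1.77 Å at the saddle point, and the forecast of 2.15 Å for C2-Cl6 came out 0.38 Å too long. The potential approximates ωB97M-V in def2-TZVPD. A correction fitted to DFT on related steps lowered the energy of the saddle point by three tenths of a kcal/mol.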